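Start with what the drawn structures show. In `C[NH:6][c:1]1[n:5][nH][cH:3][cH:9]1` a five-membered ring carries an exocyclic nitrogen, N6, on the ring carbon C1. N6 bears a methyl group and the hydrogen H6. Inside the ring, C1 stands between the nitrogen N5 and the carbon C9, and C9 is joined to C3, which in turn sits next to the ring nitrogen that carries a hydrogen. The product `C[N:6]=[C:1]1[N-:5]N[CH+:3][CH2:9]1` has the former H6 on C9, a formal negative charge on N5 and a formal positive charge on C3.

What has to happen for one to become the other? N6-H6 breaks and C9-H6 forms, so the hydrogen passes from the exocyclic nitrogen to the ring carbon across C1. N6-C1 rises to a double bond. At the saddle point four of the reacting atoms form a ring, and C1-N5 and C3-C9, which drop to single bonds in the drawing, lie outside it. The saddle point and the minima on both sides of it were optimised at B3LYP-D3(BJ)/def2-SVP; the two further levels are single points on those structures.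

Before any number can be read, a sceptic has to know what sort of number it is. The convention is this: what follows is electronic energy at B3LYP-D3(BJ)/def2-SVP in the gas phase wherever nothing else is named, with each barrier counted from the minimum at the reactant end of the path.

How far does the barrier of this hydrogen shift depend on the level that is named with it? Take the other levels one by one, each against the level of the geometry. For the one, in electronic energy in the gas phase, the change from B3LYP-D3(BJ)/def2-SVP to M06-2X/def2-TZVP//B3LYP-D3(BJ)/def2-SVP raises the barrier, counted from the minimum at the reactant end of the path, by 4.2 kcal/mol. For the other, in electronic energy in the gas phase, the change from B3LYP-D3(BJ)/def2-SVP to ωB97M-V/def2-TZVP//B3LYP-D3(BJ)/def2-SVP raises the barrier, counted from the minimum at the reactant end of the path, by 3.2 kcal/mol.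

And how high is the barrier itself at each of the three? In the same order of levels, the barrier in electronic energy above the minimum at the reactant end of the path in the gas phase, always with the saddle point and the minima on both sides as optimised at B3LYP-D3(BJ)/def2-SVP, comes to 88.7 kcal/mol at B3LYP-D3(BJ)/def2-SVP, 93.0 kcal/mol at M06-2X/def2-TZVP and 92.0 kcal/mol at ωB97M-V/def2-TZVP.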